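`C[N:7]([N:5]=O)[C:6](=O)[CH3:3]`

Bonds to make and break, by label: C3-N5, C3-C6 and N7-N5, all in `C[N:7]([N:5]=O)[C:6](=O)[CH3:3]>>C[N:7]=[C:6]=O.O=[N:5][CH3:3]`. The class of this step gathers steps that start from one molecule, drawn from a public data set and recomputed at one level, in each of which, as here, a carbon-nitrogen bond forms, a carbon-carbon bond breaks, a nitrogen-nitrogen bond breaks and a carbon-nitrogen single bond becomes a double bond. In the steps of one class the same bonds change and the same ones share an atom; the members have at most 9 non-hydrogen atoms.

The starting molecule `[CH3:3][C:6](=O)[N:7](C)[N:5]=O` is an acetamide with a nitroso group on its nitrogen. That nitrogen is N7, and it carries three substituents: a methyl group, the acetyl carbon C6 and the nitroso nitrogen N5. C6 bears its carbonyl oxygen and the methyl carbon C3, which has three hydrogens. N5 bears one oxygen through a double bond, and its only other bond runs to N7. No atom in the drawing bears a formal charge. Note for later: C3 and N5 share no bond in the drawing, and the chain linking them runs C3, C6, N7, N5. C3-N5 forms and C3-C6 breaks. N7-N5 breaks as well, and N7-C6 rises to a double bond. At the saddle point C3, C6, N7 and N5 form a ring of four atoms. One molecule gives two: methyl isocyanate `C[N:7]=[C:6]=O`, whose C6 now has double bonds to N7 and to oxygen, and nitrosomethane `[CH3:3][N:5]=O`, whose N5 now bears C3 in place of N7.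

Both barriers count from the minimum at the reactant end of the path, at B3LYP-D3(BJ)/def2-SVP, with geometries and harmonic frequencies of that level, as an ideal gas at 298.15 K and 1 atm; in this class one molecule passes through the saddle point. The Gibbs free energy of activation is the electronic barrier plus the changes in zero-point energy and thermal enthalpy, plus the entropy term, which is minus the temperature times the change in entropy. This step's barrier is 76.8 kcal/mol in electronic energy and 72.1 kcal/mol in free energy: a correction of -4.7 kcal/mol. By itself the entropy term is -1.8 kcal/mol: on one molecule's way to the saddle point, translation and nearly all rotation stay as they were. 55 of this class's steps give a median correction of -2.7 kcal/mol; their middle four fifths span -4.3 kcal/mol to -1.0 kcal/mol; the step told here lies under that range. An estimate for a further step of the class: its electronic barrier with 2.7 kcal/mol taken off, give or take 1.7 kcal/mol; at least four counted steps in five bear that out. The rule's answer for this step is 74.1 kcal/mol, the calculated barrier 72.1 kcal/mol; they part by 2.0 kcal/mol: outside the margin.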